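I start at the reactant end of the path, with the two molecules as drawn: `CC(=O)[C:9](C)=[N+:3]=[N-:2].C1COC([C:1]#[CH:5])O1>>CC(=O)[C@:9]1(C)[N:3]=[N:2][C:1](C2OCCO2)=[CH:5]1`. As drawn, from left to right, this step is a 1,3-dipolar cycloaddition of a diazo compound to an alkyne.

I take the left molecule. C9 carries a methyl group and an acetyl group. C9 is double-bonded to N3, and N3 is double-bonded to N2. N3 bears the positive formal charge, N2 the negative one. Now the alkyne. C1 and C5 share the triple bond. C5 is the terminal carbon and carries a hydrogen. C1 carries a dioxolane ring, attached through the ring carbon that lies between the two oxygens.

On the right I see a new ring. I walk round it: C9, N3, N2, C1, C5, and back to C9. Five atoms. So two bonds form: C9-C5 and N2-C1. C9-N3 drops to a single bond. C5-C1 is triple on the left and double on the right. The methyl group and the acetyl group stay on C9. C1 keeps the dioxolane ring, and C5 keeps its hydrogen.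

I settle my terms now. Energies are given in electronic energy at B3LYP-D3(BJ)/def2-SVP in the gas phase and a barrier is counted from the complex of the two partners, unless something else is named. By bond order is meant the Wiberg bond order in the IAO basis, by charge the IAO charge. Along the path the bonds change in one stage.

I fix my eye on C9 and C5, and on N2 and C1. 25% into the stretch of the path in which the bonds change, the electronic energy at B3LYP-D3(BJ)/def2-SVP in the gas phase stands at 18.1 kcal/mol above the complex of the two partners; C9-C5 is 2.30 Å long (bond order 0.20), N2-C1 is 2.34 Å long (0.18).

Where does the transition state lie? 34% of the stretch of the path in which the bonds change lies before the transition state. How high does it stand? The climb comes out as a barrier of 19.2 kcal/mol above the complex of the two partners, in electronic energy at B3LYP-D3(BJ)/def2-SVP in the gas phase. Beside it, the calculation gives a barrier of 20.3 kcal/mol above the complex of the two partners, in electronic energy at ωB97M-V/def2-TZVP//B3LYP-D3(BJ)/def2-SVP in the gas phase.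

At the transition state the reacting atoms form a ring of five atoms. The shape is s-trans: the oxygen of the carbonyl group on C9 lies on the side of its bond to C9 away from the double bond C9-N3.

How far have the two forming bonds come there? The two forming bonds have made 28% of their change in bond order at the transition state, on average: by that measure (under 40% early, over 60% late) it is early; where it lies on the way, in per cent of the stretch, is another measure.

I go on along the path. I read C9-C5 and N2-C1 again. 73% into the stretch of the path in which the bonds change, the electronic energy at B3LYP-D3(BJ)/def2-SVP in the gas phase stands at 6.2 kcal/mol below the complex of the two partners; C9-C5 is 1.73 Å long (bond order 0.84), N2-C1 is 1.86 Å long (0.75).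

At 73% of that stretch the path is not yet at its end: the energy there lies 34.6 kcal/mol above the minimum at the product end of the path. The calculation gives a reaction energy that comes to -40.8 kcal/mol between the minima at the two ends of the path, in electronic energy at B3LYP-D3(BJ)/def2-SVP in the gas phase.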